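`C/[C:2]([CH3:6])=[CH:7]/[CH:4]=[N:5]/C1CC1>>C[C:2](=[CH2:6])/[CH:7]=[CH:4]\[NH:5]C1CC1`

`C/[C:2]([CH3:6])=[CH:7]/[CH:4]=[N:5]/c1ccccc1>>C[C:2](=[CH2:6])/[CH:7]=[CH:4]\[NH:5]c1ccccc1`

Each of the two reactions drawn here, read from left to right, is a [1,5] sigmatropic shift of hydrogen from a methyl group, cis to the imine carbon and facing the lone pair of nitrogen, to the nitrogen of a 1-azadiene, giving a dienamine.

The single change between the two structures is the group on N5, which is cyclopropyl in the cyclopropyl member and phenyl in the phenyl member. Each group is bound to N5 through one ring carbon. The cyclopropyl group is a ring of three carbons, the phenyl group a ring of six. The rest of the two reactants is identical. In each reactant, N5 is double-bonded to C4, C4 is singly bonded to C7, and C7 is double-bonded to C2. C2 carries two methyl groups, and C6 is the one that reacts, with H6 among its three hydrogens. In both reactions, H6-N5 forms and H6-C6 breaks. The drawn framework changes in the same step: C6-C2 rises to a double bond, C2-C7 drops to a single bond, C7-C4 rises to a double bond, and C4-N5 drops to a single bond. The changed group thus stands directly on an atom that gains a bond. Each product is a dienamine: C6 is now a methylene end on C2, which keeps its unreacting methyl group, and N5 carries the former H6, C4 and the ring group.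

The level B3LYP-D3(BJ)/def2-SVP and the gas phase hold for every barrier here; both members' barriers are counted from the reactant at its lowest located minimum; gaps of 1.0 kcal/mol or less are left uncalled; the geometries come from B3LYP-D3(BJ)/def2-SVP for both kinds of energy, the harmonic frequencies from the same level; the zero-point-corrected energy is the electronic energy plus the zero-point energy of the harmonic vibrations.

In electronic energy the barrier is 28.6 kcal/mol for the cyclopropyl member and 25.1 kcal/mol for the phenyl member; the phenyl member's is the lower by 3.5 kcal/mol.

The cyclopropyl member's barrier stands at 25.9 kcal/mol and the phenyl member's at 22.3 kcal/mol in the zero-point-corrected energy; the gap is 3.6 kcal/mol, and the lower barrier is the phenyl member's.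

With the change of the kind of energy the cyclopropyl member's barrier moves by -2.7 kcal/mol and the phenyl member's by -2.8 kcal/mol: the gap (the phenyl member's barrier less the cyclopropyl member's) goes from -3.5 kcal/mol to -3.6 kcal/mol and so moves by 0.1 kcal/mol.

Over 59 counted pairs, made of 47 reactions of this class, the same change of the kind of energy moves a barrier by 2.8 kcal/mol in the median and a pair's gap by 0.1 kcal/mol, sizes without sign; eight of ten gaps move by 0.2 kcal/mol or less; of the 44 pairs whose gap is called in electronic energy, the order is kept in the zero-point-corrected energy by 43, turned round by none and too close to call for 1; this pair is among those counted.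

Turning to a further pair of the class, the estimate of the gap in the zero-point-corrected energy is the gap in electronic energy, to within 0.2 kcal/mol in eight cases of ten; a barrier by itself moves by 2.8 kcal/mol in the median, at least twice as far as a gap (0.1 kcal/mol); what is counted is how the change of the kind of energy carries through a pair, not the error of the harmonic treatment.

Here the gap moves by 0.1 kcal/mol and so lies within the 0.2 kcal/mol that eight of ten keep; the pair's order holds: the phenyl member has the lower barrier in electronic energy and in the zero-point-corrected energy.

How often such an estimate holds was counted on some computed cases of the class; for further cases it may hold less often.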